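Look at these two molecules with me, and set aside every number for now. The forecaster reasoned that this step would be a concerted dipolar cycloaddition. Which molecules are we dealing with? Partner A is `[CH2:9]=[N+:5](C)[N-:1]C(=O)OC`, which bears N1, N5 and C9, and partner B is `[CH2:2]=[CH:7][Se]C`, which bears C2 and C7. In partner A, N5 carries the positive charge as drawn, along with a methyl group and the methylene end C9. N1 carries the negative charge and the ester group. In partner B, C7 bears the selenium atom with its methyl group, and C2 is the terminal carbon of the alkene. The bonds that form are C9-C2 and N1-C7. Count the atoms of the product and you find a five-membered ring holding both nitrogens.

How would you read those charges? The forecaster reasoned that the positive nitrogen and the ester group would drain electron density from C9. Lone pairs on the selenium next to C7 should make C2 nucleophilic. The forecaster concluded that the main interaction should run between C9 and C2. It judged that C9-C2 should be the shorter contact at the saddle point and that N1-C7 should be the longer one.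

What about the height of the climb? The forecaster reasoned that charge transfer from the alkene into the dipole would lower the barrier. It reasoned that dispersion would add attraction between the two fragments. And where on the path should the saddle point lie? The forecaster expected it to be early because both bonds should still be long and the alkene should keep its double-bond character. The ring should be far from closed as well.

Now leave the forecast and open the calculation. What kind of point do we have? The exo transition state comes with a single imaginary frequency of 314i cm-1. The path has a single stage.

Let us take the forming bonds one at a time, beginning with the one between the two carbons. The optimised saddle point has C9-C2 at 2.19 Å at the transition state. The forecast of 2.15 Å for C9-C2 is 0.04 Å shorter than the calculated value and counts as a hit. Turn now to the nitrogen end of the new ring, where the same structure has N1-C7 at 2.37 Å. The forecast of 2.50 Å for N1-C7 is 0.13 Å longer than the calculated value and counts as a hit. To give those distances a scale, walk to the end of the path, which shows C9-C2 at 1.54 Å at the product end of the path and N1-C7 at 1.45 Å.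

How far have the bonds come in electronic terms? The bond orders are of Wiberg's kind, in the IAO basis, at B3LYP-D3(BJ)/def2-SVP. The saddle point carries C9-C2 with a bond order of 0.37 at the transition state and N1-C7 with a bond order of 0.22. The bonds already present in the partners show C9-N5 with a bond order of 1.39 and C2-C7 with a bond order of 1.56. The two forming bonds have made 30% of their change in bond order on average. And the overall look of this structure? The blind forecast that the transition state would be early holds: the saddle point is early.

Now for the energy, and you need the ground rules for it. Unless something else is named, an energy here is an electronic energy at B3LYP-D3(BJ)/def2-TZVP on geometries from B3LYP-D3(BJ)/def2-SVP in the gas phase, and a barrier is counted from the separated molecules. How is the cost of reaching the saddle point made up? The 10.4 kcal/mol of electronic energy to distort partner A, the 5.4 kcal/mol of electronic energy to distort partner B and the electronic interaction energy of -14.3 kcal/mol between them add up to the barrier of 1.5 kcal/mol in electronic energy above the separated molecules at B3LYP-D3(BJ)/def2-SVP in the gas phase. Look next at the frontier orbitals of the two partners. Partner A has the LUMO of partner A at -1.6 eV at B3LYP-D3(BJ)/def2-SVP, and partner B has the HOMO of partner B at -5.7 eV at B3LYP-D3(BJ)/def2-SVP. The gap from the HOMO of partner A to the LUMO of partner B at B3LYP-D3(BJ)/def2-SVP, 6.2 eV, is larger than the gap from the HOMO of partner B to the LUMO of partner A at B3LYP-D3(BJ)/def2-SVP, 4.1 eV.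

And the far end of the path? The calculation gives a reaction energy of -43.4 kcal/mol in electronic energy between the separate, relaxed molecules of the two sides at B3LYP-D3(BJ)/def2-TZVP//B3LYP-D3(BJ)/def2-SVP in the gas phase. That leaves the question you have been waiting for: how high is the barrier? With the saddle point and the minima on both sides kept as optimised at B3LYP-D3(BJ)/def2-SVP, the barrier in electronic energy above the separated molecules in the gas phase comes to 1.5 kcal/mol at B3LYP-D3(BJ)/def2-SVP, 10.1 kcal/mol at B3LYP/6-31G(d), 8.7 kcal/mol at M06-2X/def2-TZVP, 0.6 kcal/mol at PBE0-D3(BJ)/def2-SVP and 5.8 kcal/mol at B3LYP-D3(BJ)/def2-TZVP. The blind forecast of 12.0 kcal/mol for the barrier in electronic energy above the separated molecules at B3LYP-D3(BJ)/def2-TZVP//B3LYP-D3(BJ)/def2-SVP in the gas phase lies 6.2 kcal/mol over the calculated value. On the same geometries the more reliable ωB97M-V/def2-TZVP gives this step a barrier of 7.5 kcal/mol and a reaction energy of -53.3 kcal/mol.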